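`FC(F)[C:2]#[C:8][CH2:9][O:6][S:7]c1ccccc1`

Look at what is attached before asking anything else. S7 carries a phenyl group and one oxygen, O6. O6 is bonded to the methylene carbon C9, and C9 is bonded to C8, one end of a carbon-carbon triple bond. The other end, C2, bears a difluoromethyl group. C2 and S7 stand at opposite ends of this chain, with no bond between them on the left-hand side.

The reaction as drawn is `FC(F)[C:2]#[C:8][CH2:9][O:6][S:7]c1ccccc1>>FC(F)[C:2](=[C:8]=[CH2:9])[S@@:7](c1ccccc1)=[O:6]`.

As drawn, from left to right, this step is a [2,3]-sigmatropic rearrangement of a propargylic sulfenate to an allenyl sulfoxide.

Read from the two sides, C2-S7 is the new bond and C9-O6 breaks. C8-C9 rises to a double bond, O6-S7 rises to a double bond, and C2-C8 is drawn triple on the left and double on the right. The phenyl group stays on sulfur, and the difluoromethyl group stays on C2. The drawing says which bonds change, and a sceptic still has to ask the rest. How high is the barrier? How much does that figure depend on the level of theory? On which side of the reactant does the product lie?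

The calculation locates a saddle point between the two minima, and there the reacting atoms form a ring of five atoms. The saddle point and the minima on both sides were optimised at B3LYP-D3(BJ)/def2-SVP, and every other level is a single point on those geometries. One thing has to be fixed ahead of any energy: unless the sentence names something else, read every energy as electronic energy at B3LYP-D3(BJ)/def2-SVP in the gas phase and every barrier as measured from the reactant at its lowest located minimum.

Take the levels one functional after another, and ask of each what it does to the barrier. With B3LYP-D3(BJ)/def2-SVP as the reference, B3LYP/6-31G(d)//B3LYP-D3(BJ)/def2-SVP gives a barrier, counted from the reactant at its lowest located minimum, that is 1.3 kcal/mol lower, in electronic energy in the gas phase. How much does the dispersion term itself carry? At B3LYP-D3(BJ)/def2-SVP, in electronic energy, the D3(BJ) dispersion term moves the barrier, counted from the reactant at its lowest located minimum, by 0.7 kcal/mol: the two values count as about the same. What of PBE0-D3(BJ)/def2-TZVP? With B3LYP-D3(BJ)/def2-SVP as the reference, PBE0-D3(BJ)/def2-TZVP//B3LYP-D3(BJ)/def2-SVP gives a barrier, counted from the reactant at its lowest located minimum, that is 5.3 kcal/mol lower, in electronic energy in the gas phase. And ωB97X-D/def2-SVP? With B3LYP-D3(BJ)/def2-SVP as the reference, ωB97X-D/def2-SVP//B3LYP-D3(BJ)/def2-SVP gives a barrier, counted from the reactant at its lowest located minimum, that is 5.3 kcal/mol higher, in electronic energy in the gas phase.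

A shift is only a difference, so what are the barriers themselves? Level after level on the same structures (the saddle point and the minima on both sides, from B3LYP-D3(BJ)/def2-SVP), the barrier in electronic energy above the reactant at its lowest located minimum in the gas phase reads 19.1 kcal/mol at B3LYP-D3(BJ)/def2-SVP, 17.8 kcal/mol at B3LYP/6-31G(d), 19.8 kcal/mol at B3LYP/def2-SVP, 13.8 kcal/mol at PBE0-D3(BJ)/def2-TZVP and 24.4 kcal/mol at ωB97X-D/def2-SVP.

Now the other end of the path. A reaction energy is read as product minus reactant, so a plus sign puts the product above the reactant. Does the sign stay the same from level to level? At the head of the series stands a reaction energy that comes to 4.1 kcal/mol in electronic energy between the reactant and the product, each at its lowest located minimum at B3LYP-D3(BJ)/def2-SVP in the gas phase. Then comes a reaction energy that comes to 1.6 kcal/mol in electronic energy between the reactant and the product, each at its lowest located minimum at B3LYP/6-31G(d)//B3LYP-D3(BJ)/def2-SVP in the gas phase. Next stands a reaction energy that comes to 4.2 kcal/mol in electronic energy between the reactant and the product, each at its lowest located minimum at B3LYP/def2-SVP//B3LYP-D3(BJ)/def2-SVP in the gas phase. The calculation then has a reaction energy that comes to -8.7 kcal/mol in electronic energy between the reactant and the product, each at its lowest located minimum at PBE0-D3(BJ)/def2-TZVP//B3LYP-D3(BJ)/def2-SVP in the gas phase. The series ends with a reaction energy that comes to 5.9 kcal/mol in electronic energy between the reactant and the product, each at its lowest located minimum at ωB97X-D/def2-SVP//B3LYP-D3(BJ)/def2-SVP in the gas phase.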